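`COc1ccccc1[C:6]1=[C:4](Cl)[CH2:7][O:1][C:9](=O)[CH2:3]1`

On the six-membered ring of this cyclic ester, C6 carries a phenyl ring with a methoxy group on the carbon next to the point of attachment, and C4, its neighbour across the ring double bond, carries a chlorine: `COc1ccccc1[C:6]1=[C:4](Cl)[CH2:7][O:1][C:9](=O)[CH2:3]1>>COc1ccccc1[C:6]([C:4](Cl)=[CH2:7])=[CH2:3].O=[C:9]=[O:1]`. As drawn, from left to right, this step is a retro-hetero-Diels-Alder loss of carbon dioxide from a 3,6-dihydro-2-pyranone to a diene.

Reading round the ring, the atoms run C6, C4, C7, O1, C9, C3 and back to C6. C7 and C3 are both methylene carbons, each with two hydrogens. C7 stands between the chlorine-bearing C4 and the ring oxygen O1. C3 stands between the aryl-bearing C6 and the carbonyl carbon C9. C9 holds the carbonyl oxygen, which lies outside the ring and carries no label. O1 is the ester oxygen, bound to C7 on one side and to C9 on the other.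

Two ring bonds break: C3-C9 and C7-O1. No bond forms between atoms that were apart. The ring double bond C6-C4 drops to a single bond. C3-C6 rises to a double bond, C4-C7 rises to a double bond, and O1-C9 rises to a double bond. The chlorine stays on C4 and the aryl group stays on C6. The ring is gone: what leaves is carbon dioxide `O=[C:9]=[O:1]`, made of C9, O1 and the carbonyl oxygen, and what remains is the open-chain diene `[CH2:7]=[C:4](Cl)[C:6](=[CH2:3])c1ccccc1OC`, with C3 and C7 as its methylene ends.

Counted from the reactant at its lowest located minimum: electronic energies, gas phase, geometries from B3LYP-D3(BJ)/def2-SVP throughout. From M06-2X/def2-TZVP to ωB97M-V/def2-TZVP this step's barrier goes from 48.1 kcal/mol to 46.9 kcal/mol: by -1.2 kcal/mol. The class's own record, 476 steps computed alike: a median move of -1.4 kcal/mol, eight of ten from -1.8 kcal/mol to -0.9 kcal/mol: this step lies inside that span. A next step of this class computed alike: its barrier at M06-2X/def2-TZVP plus the class's median, give or take 0.5 kcal/mol, is what to expect at ωB97M-V/def2-TZVP: it held in eight of ten or more of these steps. On this step itself 48.1 kcal/mol with the median added gives 46.7 kcal/mol, 0.2 kcal/mol from the 46.9 kcal/mol at ωB97M-V/def2-TZVP: within that allowance.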